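`C[C@@H]1C[C@:9]2(C)[N:2]=[N:1][C@H:8]1[N:3]=[N:5]2`

Read as drawn, both reactants are bicycles in which two azo bridges span C8 and C9, one through N1 and N2, the other through N3 and N5. C9 carries a methyl group in both members, and a methylene link joins it to the carbon bonded to C8. C8 itself carries one hydrogen. The one change sits on that carbon beside C8: a methyl group in the methyl member, `C[C@@H]1C[C@:9]2(C)[N:2]=[N:1][C@H:8]1[N:3]=[N:5]2`, and a phenylthio group in the phenylthio member, `C[C@:9]12C[C@H](Sc3ccccc3)[C@H:8]([N:1]=[N:2]1)[N:3]=[N:5]2`. That carbon is no reacting atom, as no bond to it changes. The bonds C9-N5 and N3-C8 break, and N3 and N5 leave as dinitrogen. C9-N2 and C8-N1 rise to double bonds, N3-N5 rises to a triple bond, and N1-N2 drops to a single bond. A six-membered ring remains in the product.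

What does a group one atom removed from C8 do to the barrier? The forecaster reasoned that the methyl group would offer a weak inductive push and little else. It argued that the long, polarizable carbon-sulfur bond would feed a developing radical centre next door. It also held, mistakenly since the saturated carbon between sulfur and C8 blocks conjugation, that the sulfur lone pairs should spread into the forming carbon-nitrogen pi system as C8 flattens. The forecaster thought the inductive pull of sulfur might work against this, yet it judged the radical-like stabilisation to be the stronger effect. It concluded that the phenylthio member would have the lower barrier, by a gap that it named in advance.

The level is ωB97M-V/def2-TZVP//B3LYP-D3(BJ)/def2-SVP in the gas phase and the energies are given in electronic energy, unless something else is named; a barrier is counted from the reactant at its lowest located minimum. On the direction of the effect, the blind forecast that the phenylthio member would have the lower barrier holds: the barrier in electronic energy above the reactant at its lowest located minimum at ωB97M-V/def2-TZVP//B3LYP-D3(BJ)/def2-SVP in the gas phase for the phenylthio member, 11.3 kcal/mol, is lower than that for the methyl member, 12.8 kcal/mol. In the calculation, the barrier in electronic energy above the reactant at its lowest located minimum at ωB97M-V/def2-TZVP//B3LYP-D3(BJ)/def2-SVP in the gas phase of the phenylthio member lies 1.5 kcal/mol below that of the methyl member. The blind forecast of 1.5 kcal/mol for the gap by which the phenylthio member would lie below the other, both barriers taken in electronic energy above the reactant at its lowest located minimum at ωB97M-V/def2-TZVP//B3LYP-D3(BJ)/def2-SVP in the gas phase, came out exactly right, which counts as a hit.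

How far does the change reach at the transition state? The varied group stands on the carbon beside C8. The next bond to ask about is N3-C8. By bond order is meant the Wiberg bond order in the IAO basis, by charge the IAO charge, at B3LYP-D3(BJ)/def2-SVP. Starting from C8, the two members are about the same in the N3-C8 distance, the charge on C9, the charge on N5, the charge on N3 and the charge on C8, all at the transition state. The other breaking bond is C9-N5, at the carbon that carries the methyl group in both members. C9-N5 at the transition state of the methyl member, 1.84 Å, is longer than that bond at the transition state of the phenylthio member, 1.80 Å. Within each member the two breaking bonds can then be set side by side. N3-C8 at the transition state of the methyl member, 1.79 Å, is shorter than C9-N5, 1.84 Å, and C9-N5 and N3-C8 are about equally far along at the transition state of the methyl member. C9-N5 at the transition state of the phenylthio member, 1.80 Å, and N3-C8, 1.80 Å, are about the same, and C9-N5 and N3-C8 are about equally far along at the transition state of the phenylthio member. As to its place on the path, the transition state is central in both members.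

At the end of the step, the reaction energy in electronic energy between the separate, relaxed molecules of the two sides at ωB97M-V/def2-TZVP//B3LYP-D3(BJ)/def2-SVP in the gas phase for the methyl member, -35.6 kcal/mol, is higher than that for the phenylthio member, -37.9 kcal/mol. For comparison, the barrier in electronic energy above the reactant at its lowest located minimum at B3LYP-D3(BJ)/def2-SVP in the gas phase for the phenylthio member, 8.4 kcal/mol, is lower than that for the methyl member, 9.9 kcal/mol.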